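The bonds to be made and broken are read from `COC[NH2+:1][BH3-:8].C[C:5](C)=[N:7]CC#N>>COC[NH:1][BH2:8].C[CH:5](C)[NH:7]CC#N`: H1-N7 and H8-C5 form, H1-N1 and B8-H8 break. As drawn, from left to right, this step is a transfer of two hydrogens from an amine borane to an imine. The amine borane carries a methoxymethyl group on N1, which also bears two hydrogens, H1 among them, and is bonded to B8. B8 bears three hydrogens, H8 among them. As drawn, N1 has a formal positive charge and B8 a formal negative charge. In the imine, C5 is double-bonded to N7. C5 bears two methyl groups, and N7 bears a cyanomethyl group and no hydrogen. In the amine product, C5-N7 drops to a single bond: C5 now bears the former H8 beside its two methyl groups, and N7 bears the former H1 beside its cyanomethyl group. In the other product, drawn without formal charges, N1 bears one hydrogen and B8 two. Both barriers start from the separated molecules; B3LYP-D3(BJ)/def2-SVP, gas phase, is the level of geometries, harmonic frequencies and energies alike; in this class two molecules meet at the saddle point. Vibrations keep half a quantum each even at absolute zero: the zero-point energy; its change on the way to the saddle point goes into the barrier. A correction of -1.1 kcal/mol leads from this step's barrier of 4.4 kcal/mol in electronic energy to 3.3 kcal/mol with zero-point energy. Counted over 113 of the class's steps, the correction has a median of -1.4 kcal/mol; the middle four fifths reach from -1.9 kcal/mol to -0.8 kcal/mol; the step told here lies inside that range. The class's lesson for a further step: electronic barrier less 1.4 kcal/mol for the barrier with zero-point energy; a margin of 0.6 kcal/mol covered at least four in five counted steps. What the median correction gives here, 3.0 kcal/mol, misses the computed 3.3 kcal/mol by 0.3 kcal/mol: inside the margin. With the geometries unchanged, a better level, ωB97M-V/def2-TZVP, gives this step an electronic barrier of 13.3 kcal/mol.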